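Start with what the drawn structures show. In `CC[C:4](C)=[N+:6]=[N-:9]` the carbon C4 carries an ethyl group and a methyl group and is doubly bonded to N6, which bears the formal positive charge; the terminal N9 bears the negative one. In `C[C:2]#[C:1]CO` the triple bond joins C2, which holds a methyl group, to C1, which holds a hydroxymethyl group. The product `CC[C@@:4]1(C)[N:6]=[N:9][C:1](CO)=[C:2]1C` is a ring of five atoms as drawn, with C4 now a stereocentre bonded to four different neighbours.

Which bonds have to change to get there? C4-C2 forms and N9-C1 forms. C4-N6 drops to a single bond, and the triple bond C2-C1 ends as the double bond of the product. At the saddle point the reacting atoms form a ring of five atoms.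

Nothing in a drawing gives a height. What has to be fixed before any energy means something? The convention: the level is B3LYP-D3(BJ)/def2-SVP in the gas phase and the energies are given in electronic energy, unless something else is named; a barrier is counted from the separated molecules. The saddle point and the minima on both sides were optimised at that level, and every other level named below is a single point on those structures.

A sceptic then asks how firmly the barrier is tied to the level that is named with it. How does the number differ when the level is exchanged, and in which direction? The levels are taken by name, the ones closest in name to the geometry's own coming at the start.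

With the def2-SVP basis kept, in electronic energy in the gas phase, the change from B3LYP-D3(BJ)/def2-SVP to B3LYP/def2-SVP//B3LYP-D3(BJ)/def2-SVP raises the barrier, counted from the separated molecules, by 9.3 kcal/mol. With the other basis of the same family of names, in electronic energy in the gas phase, the change from B3LYP-D3(BJ)/def2-SVP to B3LYP/6-31G(d)//B3LYP-D3(BJ)/def2-SVP raises the barrier, counted from the separated molecules, by 8.1 kcal/mol (this shift includes the effect of dropping the dispersion correction). Next in the row, in electronic energy in the gas phase, the change from B3LYP-D3(BJ)/def2-SVP to PBE0-D3(BJ)/def2-SVP//B3LYP-D3(BJ)/def2-SVP moves the barrier, counted from the separated molecules, by 0.3 kcal/mol, which counts as about the same. For the remaining level, in electronic energy in the gas phase, the change from B3LYP-D3(BJ)/def2-SVP to M06-2X/6-311+G(d,p)//B3LYP-D3(BJ)/def2-SVP raises the barrier, counted from the separated molecules, by 3.0 kcal/mol.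

Shifts alone leave the heights themselves unsaid. What is the starting value? The geometry's own level yields a barrier of 8.3 kcal/mol in electronic energy above the separated molecules at B3LYP-D3(BJ)/def2-SVP in the gas phase. What stands at each of the other levels? In the same order, the single points put the saddle point at a barrier of 17.6 kcal/mol in electronic energy above the separated molecules at B3LYP/def2-SVP//B3LYP-D3(BJ)/def2-SVP in the gas phase. Then comes a barrier of 16.4 kcal/mol in electronic energy above the separated molecules at B3LYP/6-31G(d)//B3LYP-D3(BJ)/def2-SVP in the gas phase. After it stands a barrier of 8.1 kcal/mol in electronic energy above the separated molecules at PBE0-D3(BJ)/def2-SVP//B3LYP-D3(BJ)/def2-SVP in the gas phase. The row closes with a barrier of 11.4 kcal/mol in electronic energy above the separated molecules at M06-2X/6-311+G(d,p)//B3LYP-D3(BJ)/def2-SVP in the gas phase.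

And where does the ring lie against the two separate molecules? For the geometry's own level the computed answer is a reaction energy of -58.6 kcal/mol in electronic energy between the separate, relaxed molecules of the two sides at B3LYP-D3(BJ)/def2-SVP in the gas phase. The single points, again in order, begin with a reaction energy of -49.0 kcal/mol in electronic energy between the separate, relaxed molecules of the two sides at B3LYP/def2-SVP//B3LYP-D3(BJ)/def2-SVP in the gas phase. The next entry is a reaction energy of -51.9 kcal/mol in electronic energy between the separate, relaxed molecules of the two sides at B3LYP/6-31G(d)//B3LYP-D3(BJ)/def2-SVP in the gas phase. Then there is a reaction energy of -66.9 kcal/mol in electronic energy between the separate, relaxed molecules of the two sides at PBE0-D3(BJ)/def2-SVP//B3LYP-D3(BJ)/def2-SVP in the gas phase. The remaining value is a reaction energy of -59.9 kcal/mol in electronic energy between the separate, relaxed molecules of the two sides at M06-2X/6-311+G(d,p)//B3LYP-D3(BJ)/def2-SVP in the gas phase.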